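Let us take this case slowly, and you start with the drawings. One molecule is `CC=[N+]=[N-]`, with labels `C[CH:5]=[N+:4]=[N-:7]`. C5 carries a methyl group and one hydrogen and is doubly bonded to N4. N4 holds the formal positive charge, and the terminal N7 holds the negative one. The other molecule is `C=CCOC`, with labels `COC[CH:8]=[CH2:9]`. Its alkene runs from C8 to C9. C8 bears the methoxymethyl group, and C9 is a plain methylene end.

Now look at the product, `COC[C@@H:8]1[C@@H:5](C)[N:4]=[N:7][CH2:9]1`. What has been made? C5-C8 forms and N7-C9 forms, so a ring closes, and it has five members as drawn. Inside that ring C5-N4 drops to a single bond, and C8-C9 drops to a single bond. The methyl group on C5 and the methoxymethyl group on C8 end up on neighbouring ring carbons.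

That leaves you with questions the drawings do not answer. Does the path have one stage or several? Where on it does the transition state lie? How high is the climb? And where does each new bond stand as you walk along?

Two conventions before we walk. For the bonds, by bond order is meant the Wiberg bond order in the IAO basis. For the energies, energies are given in electronic energy at B3LYP-D3(BJ)/def2-SVP in the gas phase, unless something else is named, and a barrier is counted from the complex of the two partners.

Begin with the shape of the whole path: the path has a single stage. The reacting atoms form a ring of five atoms at the transition state. Where is that point? In the calculation, the transition state comes at 40% of the stretch of the path in which the bonds change. Judged by how far the bond changes have come, the transition state is early.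

How high is it? The computed path has a 14.0 kcal/mol barrier in electronic energy above the complex of the two partners at B3LYP-D3(BJ)/def2-SVP in the gas phase. A second level on the same geometry gives a 15.9 kcal/mol barrier in electronic energy above the complex of the two partners at ωB97M-V/def2-TZVP//B3LYP-D3(BJ)/def2-SVP in the gas phase.

Step past the top now and look at the two contacts between the molecules, carbon to carbon on one side and nitrogen to carbon on the other. What do you find there? Here at 49% of the stretch of the path in which the bonds change the electronic energy at B3LYP-D3(BJ)/def2-SVP in the gas phase is 12.6 kcal/mol above the complex of the two partners, with C5-C8 at 2.11 Å (bond order 0.48), N7-C9 at 2.23 Å (0.42).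

You will want to know where each of the two contacts passes the middle of its own change. For the carbon-carbon contact, C5-C8 reaches half of its change at 50% of the stretch of the path in which the bonds change. For the nitrogen-carbon contact, N7-C9 reaches half of its change at 55% of that stretch.

The last place to look is the product end of the stretch. Keep your eye on the same two distances and on the energy beside them. Near that end, at 97% of the stretch of the path in which the bonds change the electronic energy at B3LYP-D3(BJ)/def2-SVP in the gas phase is 24.1 kcal/mol below the complex of the two partners, with C5-C8 at 1.60 Å (bond order 0.94), N7-C9 at 1.67 Å (0.90).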